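Which groups sit on the reacting atoms of `COc1ccc([C:2]#[N+:3][CH2-:9])cc1.C[C:5]#[CH:8]>>COc1ccc([C:2]2=[N:3][CH2:9][C:5](C)=[CH:8]2)cc1`? As drawn, from left to right, this step is a 1,3-dipolar cycloaddition of a nitrile ylide to an alkyne. In the nitrile ylide `[CH2-:9][N+:3]#[C:2]c1ccc(OC)cc1` the three-atom chain runs C2, N3, C9. C2 carries an aryl ring with a methoxy group para to the point of attachment. N3 bears the formal positive charge and has no substituent outside the chain. C9 is a methylene end with two hydrogens and the formal negative charge. In the alkyne `[CH:8]#[C:5]C`, C5 carries a methyl group and C8 carries one hydrogen.

Which atoms of the two molecules are joined? Two bonds form, and each links an end of the chain to an alkyne carbon. C2-C8 forms between the aryl-bearing carbon and the carbon with the hydrogen. C9-C5 forms between the methylene carbon and the carbon with the methyl group.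

What becomes of the alkyne's own bond? No bond breaks. C8-C5 is a triple bond in the alkyne and drops to a double bond in the product, and the nitrile ylide's C2-N3 triple bond likewise drops to a double bond.

What is new in the product? The structure `COc1ccc([C:2]2=[N:3][CH2:9][C:5](C)=[CH:8]2)cc1` holds a five-membered ring with one nitrogen atom. The methyl group stands on C5 next to the methylene carbon C9, and the aryl group stands on C2 next to C8. N3 and C9 now bear no formal charge.

Geometries from B3LYP-D3(BJ)/def2-SVP; on them electronic energies in the gas phase, barriers from the separated molecules. At M06-2X/def2-TZVP this step's barrier is 10.9 kcal/mol, at ωB97M-V/def2-TZVP 10.6 kcal/mol: a move by -0.3 kcal/mol. In its class, 50 steps computed alike, the same change comes to -0.3 kcal/mol in the median and to between -0.8 kcal/mol and +0.2 kcal/mol in eight of ten: this step lies inside that span. Between M06-2X/def2-TZVP and ωB97M-V/def2-TZVP the class's median move is small, -0.3 kcal/mol: on a next step of this class computed alike it is the allowance that counts: 0.5 kcal/mol around the barrier at M06-2X/def2-TZVP with the median added, as in eight of ten or more of these steps. For this step the sum is 10.6 kcal/mol and the barrier at ωB97M-V/def2-TZVP 10.6 kcal/mol: 0.0 kcal/mol apart, within the allowance; without the median added the miss is 0.3 kcal/mol; this step is itself among the 50 steps counted.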